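Which bonds have to be made and broken in `[CH:9]#[N+:2][S-:1].O=C(Oc1ccccc1)[CH:8]=[CH2:7]>>O=C(Oc1ccccc1)[C@@H:8]1[CH:9]=[N:2][S:1][CH2:7]1`, and what sits at each reacting atom?

Two bonds have to be made here, C9-C8 and S1-C7. The step drawn here, read from left to right, is a 1,3-dipolar cycloaddition of a nitrile sulfide to an alkene.

Start with the partner on the left of the arrow, `[CH:9]#[N+:2][S-:1]`. It is a chain of three atoms: C9, N2 and S1. C9 carries one hydrogen and is joined to N2 by a triple bond. N2 bears a positive formal charge and is singly bonded to S1, which bears a negative formal charge and has no other neighbour. The two ends of this chain, C9 and S1, are the atoms that take up the new bonds.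

The other partner, `[CH2:7]=[CH:8]C(=O)Oc1ccccc1`, is phenyl acrylate. Its carbon-carbon double bond runs between C8 and C7. C7 is a methylene end with two hydrogens. C8 carries one hydrogen and the ester group, whose carbonyl carbon is attached directly to C8 and whose single-bonded oxygen leads to the phenyl ring.

The pairing as drawn is end to end: C9 meets C8, the carbon with the ester group, and S1 meets C7, the methylene end. No bond breaks outright in this change. C9-N2 drops to a double bond, and C8-C7 drops to a single bond.

The product, `O=C(Oc1ccccc1)[C@@H:8]1[CH:9]=[N:2][S:1][CH2:7]1`, holds a new five-membered ring of C8, C9, N2, S1 and C7, and the formal charges are gone. C8 is now a stereocentre carrying the ester group, and S1 now has C7 as its carbon neighbour.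

Counted from the complex of the two partners: electronic energies, gas phase, geometries from B3LYP-D3(BJ)/def2-SVP throughout. Counted from the separated molecules this step's barrier at B3LYP-D3(BJ)/def2-SVP is 0.5 kcal/mol: the two first bind to a complex 8.8 kcal/mol below them, and it is from that complex that the climb to the saddle point starts; so the barriers here count from it. The depth of the complex is no sharp number here: in a double-zeta basis close partners borrow each other's basis functions, and that lowers both the complex and the transition state by a few kcal/mol against the separated molecules. The barrier of this step: 9.3 kcal/mol at B3LYP-D3(BJ)/def2-SVP; 9.5 kcal/mol at B3LYP-D3(BJ)/def2-TZVP; the move, +0.2 kcal/mol. In its class, 667 steps computed alike, the same change comes to +0.7 kcal/mol in the median and to between +0.1 kcal/mol and +1.1 kcal/mol in eight of ten: this step lies inside that span. For a next step of this class computed alike: add the class's median to the barrier at B3LYP-D3(BJ)/def2-SVP and allow for 0.6 kcal/mol: in eight of ten or more of these steps the sum lay that near the barrier at B3LYP-D3(BJ)/def2-TZVP. For this step the sum is 10.0 kcal/mol and the barrier at B3LYP-D3(BJ)/def2-TZVP 9.5 kcal/mol: 0.5 kcal/mol apart, within the allowance; with nothing added the two barriers lie 0.2 kcal/mol apart; this step is itself among the 667 steps counted.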